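In `O=c1o[cH:4][cH:6][cH:9][cH:8]1.C[C:7](C)=[CH:3]C=O>>C[C:7]1(C)[C@H:8]2C(=O)O[C@H:4]([CH:6]=[CH:9]2)[C@@H:3]1C=O`, the bonds to make are C8-C7 and C4-C3, two new carbon-carbon bonds. The step drawn here, read from left to right, is a Diels-Alder reaction of a 2-pyrone with an alkene. On the left stand two molecules. The pyrone is a six-membered ring holding one ring oxygen and one carbonyl group. Starting from that oxygen, the ring runs through C4, C6, C9 and C8 and back to the carbonyl carbon, and each of those four labelled carbons carries one hydrogen. The partner is an unsaturated aldehyde: C7 carries two methyl groups, C3 carries one hydrogen and the aldehyde group, and C7-C3 is the double bond between them. On the right stands one bicyclic molecule. In it, C4 is bonded to the ring oxygen, C6, C3 and one hydrogen; C8 to the carbonyl carbon, C9, C7 and one hydrogen; C3 to C4, C7, the aldehyde group and one hydrogen; C7 to C8, C3 and both methyl groups. No bond is cut outright. C7-C3 drops to a single bond, as do C8-C9 and C6-C4, and C9-C6 rises to a double bond. A new ring closes through C8, C9, C6, C4, C3 and C7, and the ester link of the old ring now bridges C8 and C4. The geometries come from B3LYP-D3(BJ)/def2-SVP and stay the same at both levels; a reaction energy is the difference between the separate, relaxed molecules of the two sides; all energies are electronic energies in the gas phase. The reaction energy of this step is -22.2 kcal/mol at M06-2X/def2-TZVP, -25.9 kcal/mol at ωB97M-V/def2-TZVP; that is a shift of -3.7 kcal/mol. In this class, with 317 steps counted, the median shift is -4.1 kcal/mol and eight of ten fall between -4.7 kcal/mol and -3.5 kcal/mol; this step, one of those counted, lies inside that span. For a further step of this class, the reaction energy at ωB97M-V/def2-TZVP is estimated as the one at M06-2X/def2-TZVP less 4.1 kcal/mol; 0.6 kcal/mol is the margin, that span's farthest reach from its median; what the margin covers is the shift's spread among the counted steps, not the error of either level. For this step the rule yields -22.2 kcal/mol less 4.1 kcal/mol, that is -26.3 kcal/mol; the calculation at ωB97M-V/def2-TZVP has -25.9 kcal/mol, 0.4 kcal/mol away, inside the margin.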